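Two bonds have to be made in `[N-:3]=[N+:9]=[O:4].c1cc(C[C:7]#[CH:5])co1>>c1cc(C[c:7]2[n:3][n:9][o:4][cH:5]2)co1`: O4-C5 and N3-C7. Take nothing on trust and read the partners atom by atom. In `[N-:3]=[N+:9]=[O:4]` the chain runs N3, N9, O4, with N9 in the middle carrying the formal plus charge and N3 the formal minus charge. So the two ends of this chain are N3 and O4. In `c1cc(C[C:7]#[CH:5])co1` the triple bond joins C7 to C5; C5 carries one hydrogen, and C7 carries a methylene group that links it to a five-membered ring with one ring oxygen. None of that ring's atoms bears a label.

In `c1cc(C[c:7]2[cH:5][o:4][n:9][n:3]2)co1` a new ring of five atoms stands beside the old one, running C7, N3, N9, O4, C5 and back to C7. O4-N9, N9-N3 and C5-C7 remain as links of that ring, so nothing has to be broken outright: N3 goes to C7, and O4 goes to C5, the carbon that bears the hydrogen.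

As drawn, from left to right, this step is a 1,3-dipolar cycloaddition of nitrous oxide to an alkyne. A class name is a claim until the atoms are checked, and the atoms to check are N3, C7, O4 and C5. What follows is electronic energy at B3LYP-D3(BJ)/def2-SVP in the gas phase, with each barrier counted from the complex of the two partners, wherever nothing else is named. The bond orders are of Wiberg's kind, in the IAO basis.

How far apart do O4 and C5 stand at a point on the climb, and N3 and C7, and what does that point cost? 26% of the way along the stretch of the path in which the bonds change, the electronic energy at B3LYP-D3(BJ)/def2-SVP in the gas phase lies 26.5 kcal/mol above the complex of the two partners; O4-C5 measures 2.19 Å (bond order 0.22), N3-C7 measures 2.12 Å (0.28).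

Where, then, does the transition state lie? The transition state is reached at 33% of the stretch of the path in which the bonds change. How high does it stand? The calculation gives a barrier that comes to 27.2 kcal/mol in electronic energy above the complex of the two partners at B3LYP-D3(BJ)/def2-SVP in the gas phase. Beside it stands a barrier that comes to 31.0 kcal/mol in electronic energy above the complex of the two partners at ωB97M-V/def2-TZVP//B3LYP-D3(BJ)/def2-SVP in the gas phase.

A place on the stretch is one measure, and a sceptic wants the bonds themselves. How far have the two forming bonds come at that saddle point? The two forming bonds have made 27% of their change in bond order at the transition state, on average: by that measure (under 40% early, over 60% late) it is early; where it lies on the way, in per cent of the stretch, is another measure. The path has a single stage.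

Do N3-C7 and O4-C5 deserve the name of bonds further along the path, and where does the energy stand there? 77% of the way along the stretch of the path in which the bonds change, the electronic energy at B3LYP-D3(BJ)/def2-SVP in the gas phase lies 6.2 kcal/mol below the complex of the two partners; O4-C5 measures 1.68 Å (bond order 0.84), N3-C7 measures 1.58 Å (0.97). At 77% of that stretch the path is not yet at its end: the energy there lies 35.4 kcal/mol above the minimum at the product end of the path. The step as a whole comes with a -41.6 kcal/mol reaction energy in electronic energy between the minima at the two ends of the path at B3LYP-D3(BJ)/def2-SVP in the gas phase.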